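In `C[C:4](O)([OH:8])[O:5][CH:2]=O>>C[C:4](O)=[O:5].O=[CH:2][OH:8]`, C2-O8 forms, C2-O5 breaks and C4-O8 breaks. In this step a carbon-oxygen bond forms, two carbon-oxygen bonds break and a carbon-oxygen single bond becomes a double bond; the steps of its class, steps that start from one molecule, taken from two public data sets and computed anew, all share this pattern of bonds between the same elements. The class takes in which changing bonds share an atom and leaves out all else in a structure; in size the members go up to 10 non-hydrogen atoms.

What is the starting molecule? In `C[C:4](O)([OH:8])[O:5][CH:2]=O`, C4 carries a methyl group, two hydroxyl groups and O5, and the oxygen of one of those hydroxyl groups is O8. O5 links C4 to C2. C2 carries one hydrogen and a doubly bonded oxygen. The link through O5 is a formate ester.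

Which further bond changes between these atoms? O8 starts on C4 and has no bond to C2. C4-O5 rises to a double bond. At the saddle point the reacting atoms C2, O5, C4 and O8 form a ring of four atoms.

What comes out? One molecule gives two. In acetic acid, `C[C:4](O)=[O:5]`, C4 now bears O5 as a carbonyl oxygen, beside its methyl group and one hydroxyl group. In formic acid, `O=[CH:2][OH:8]`, C2 now bears O8 as a hydroxyl oxygen, beside its hydrogen and its doubly bonded oxygen.

The two barriers told here count from the minimum at the reactant end of the path; in this class one molecule passes through the saddle point; all at B3LYP-D3(BJ)/def2-SVP in the gas phase, the geometries and harmonic frequencies too. A barrier with zero-point energy is the electronic barrier plus the change in the energy that vibrations retain at absolute zero. This step's barrier is 44.4 kcal/mol in electronic energy and 42.8 kcal/mol with zero-point energy: a correction of -1.6 kcal/mol. 110 steps counted for the class: a median correction of -2.7 kcal/mol, four in five between -3.4 kcal/mol and -1.6 kcal/mol; this step's correction lies at the upper end of that range. The rule to carry over: electronic barrier less 2.7 kcal/mol gives the barrier with zero-point energy, within 1.1 kcal/mol for at least four in five counted steps. For this step the median correction gives 41.7 kcal/mol, the computed barrier 42.8 kcal/mol: a gap of 1.1 kcal/mol, inside the margin.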